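Start with what is drawn. The reactant `C=C([CH:8]=[O:7])[CH:5]([OH:9])[CH2:6][CH3:2]` carries three things on one central alkene carbon: a terminal methylene, an aldehyde group made of C8 and O7, and the carbinol carbon C5. C5 bears the hydroxyl group, O9 with its hydrogen H9, and an ethyl chain, C6 and then C2, whose hydrogen H2 takes part. The products are `C=C([CH2:8][OH:7])[CH:5]=[O:9]` and ethylene, `[CH2:2]=[CH2:6]`.

The bookkeeping reads like this. The ethyl chain leaves: C6-C5 breaks and C2-H2 breaks, while C6-C2 rises to a double bond. H2 goes to the aldehyde carbon, where C8-H2 forms. The hydroxyl hydrogen changes oxygens: O9-H9 breaks and O7-H9 forms. C5-O9 rises to a double bond and C8-O7 drops to a single bond. The alcohol and the aldehyde have swapped places on the skeleton, and two carbons are gone. The reacting atoms form a ring of eight atoms at the transition state.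

What would one expect from the structures alone? The forecaster reasoned that the two hydrogens should not move in the same manner. It thought that H9 sits on an oxygen and would slide over to the carbonyl oxygen along a soft coordinate. H2 was expected to be the harder one to move, since it would have to leave an unactivated carbon for a carbon that the forecaster pictured as ready only once the chain starts to come off. The forecaster concluded that the oxygen-to-oxygen transfer would come before the new bond at C8, and that the passage would run in two stages over one saddle. It expected the saddle to lie past the midpoint, since the forecaster judged the cleavage of the carbon-carbon bond and of the carbon-hydrogen bond to be the main cost. The barrier should be that of a thermal fragmentation of a plain alkyl group, and the forecaster thought that the proton relay and the conjugated product would ease it.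

Now the path itself. Two conventions: what follows is electronic energy at B3LYP-D3(BJ)/def2-SVP in the gas phase wherever nothing else is named, with each barrier counted from the minimum at the reactant end of the path, and bond orders are Wiberg bond orders in the IAO basis.

At the reactant end, look at how near H9 stands to O7 and H2 to C8, and at the state of the ethyl chain: 2% into the stretch of the path in which the bonds change, the electronic energy at B3LYP-D3(BJ)/def2-SVP in the gas phase stands at 17.6 kcal/mol above the minimum at the reactant end of the path; C8-H2 is 1.88 Å long (bond order 0.04), O7-H9 is 1.64 Å long (0.12), C2-H2 is 1.11 Å long (0.92), C6-C5 is 1.65 Å long (0.93), O9-H9 is 0.98 Å long (0.75).

Next, the sequence of the two hydrogens. In the calculation, along the path C2-H2 lags behind O7-H9. The two halves of the hydroxyl transfer can also be set side by side: along the path O7-H9 and O9-H9 change together. As for the new bond at C8, the blind forecast that O7-H9 would change before C8-H2 along the path stays open: the calculation does not settle it.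

Where is the top? By the computed path, the transition state lies at 51% of the stretch of the path in which the bonds change. On that position, the blind forecast that the transition state would be late does not hold: judged by how far the bond changes have come, the transition state is central. The forecast that the path would run in two stages does not hold: the path has a single stage.

How high is it? The top of the path stands for a 72.9 kcal/mol barrier in electronic energy above the minimum at the reactant end of the path at B3LYP-D3(BJ)/def2-SVP in the gas phase. A single-point energy on the same geometries yields an 83.2 kcal/mol barrier in electronic energy above the minimum at the reactant end of the path at ωB97M-V/def2-TZVP//B3LYP-D3(BJ)/def2-SVP in the gas phase. Regarding the height, the blind forecast of 46.0 kcal/mol for the barrier in electronic energy above the minimum at the reactant end of the path at B3LYP-D3(BJ)/def2-SVP in the gas phase came out 26.9 kcal/mol too low.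

Finally the product end, where the thing to check is how far ethylene has parted from C5 and where the two hydrogens have settled: 98% into the stretch of the path in which the bonds change, the electronic energy at B3LYP-D3(BJ)/def2-SVP in the gas phase stands at 43.3 kcal/mol above the minimum at the reactant end of the path; C8-H2 is 1.10 Å long (bond order 0.89), O7-H9 is 0.98 Å long (0.77), C2-H2 is 1.98 Å long (0.03), C6-C5 is 2.42 Å long (0.07), O9-H9 is 1.75 Å long (0.10).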